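The bonds to make and to break can be named straight off the labels of this reaction: `Clc1ccc([C:3]#[N+:2][S-:5])cc1.CO[C:4]#[CH:8]>>CO[c:4]1[c:3](-c2ccc(Cl)cc2)[n:2][s:5][cH:8]1`. As drawn, from left to right, this step is a 1,3-dipolar cycloaddition of a nitrile sulfide to an alkyne. Two new bonds have to be made, C3-C4 and S5-C8, and no bond between the reacting atoms comes apart completely. C3-N2 and C4-C8 are drawn as triple bonds in the reactants; both survive the step and stand as ring bonds in the product.

Take the partners one at a time. The nitrile sulfide `[S-:5][N+:2]#[C:3]c1ccc(Cl)cc1` is a chain of three atoms, C3, N2 and S5, attached to a benzene ring that carries a chlorine atom para to the chain. C3 bears that ring and is otherwise bonded only to N2. As drawn, N2 carries a formal positive charge, and S5, at the open end of the chain, carries a formal negative charge and is bonded only to N2. The alkyne `[CH:8]#[C:4]OC` is methoxyethyne. C4 bears the methoxy group through its oxygen, and C8 is the terminal carbon, with one hydrogen. The two ends of the chain meet the two alkyne carbons: C3 pairs with C4, and S5 pairs with C8. None of the bonds to the chlorine or within the methoxy group changes.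

The product `CO[c:4]1[cH:8][s:5][n:2][c:3]1-c1ccc(Cl)cc1` is an isothiazole, a five-membered ring with sulfur and nitrogen bonded to each other. In it the aryl-bearing C3 stands beside the methoxy-bearing C4, and S5 is joined to both N2 and C8, which keeps its hydrogen.

Gas phase, electronic energies, barriers from the separated molecules; the geometries come from B3LYP-D3(BJ)/def2-SVP. 14.9 kcal/mol at B3LYP/def2-SVP, 7.9 kcal/mol at B3LYP-D3(BJ)/def2-SVP: this step's barrier moves by -7.0 kcal/mol between the two. Over 298 steps of the class, computed alike, that change has a median of -8.1 kcal/mol; its middle eight tenths run from -10.0 kcal/mol to -6.1 kcal/mol: this step lies inside that span. In eight of ten or more of these steps the class's median, added to the barrier at B3LYP/def2-SVP, gave the barrier at B3LYP-D3(BJ)/def2-SVP to within 2.0 kcal/mol: on a next step of the class computed alike allow for that much. For this step the sum is 6.8 kcal/mol and the barrier at B3LYP-D3(BJ)/def2-SVP 7.9 kcal/mol: 1.1 kcal/mol apart, within the allowance.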